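`F[C:9]F.C[C:1](C)=[CH:8]Cl>>C[C:1]1(C)[C:9](F)(F)[C@@H:8]1Cl`

`F[C:9]F.C[Si](C)(C)[CH:8]=[C:1](C)C>>C[Si](C)(C)[C@@H:8]1[C:9](F)(F)[C:1]1(C)C`

The pair shown is made of two reactions of a single class: each time, from left to right as drawn, an addition of a singlet carbene to an alkene (cyclopropanation). Common to the chloro member and the trimethylsilyl member is the carbene on the left-hand side, `F[C:9]F`, whose carbon C9 carries two fluorine atoms. The other left-hand molecule in each case is an alkene with the double bond C1-C8; C1 bears two methyl groups, and C8 bears one hydrogen atom and the group that varies. The right-hand side of each reaction holds a single molecule with a three-membered ring. The atoms of that ring are C1, C8 and C9. In both members the right-hand side has two bonds that the left-hand side does not have: C9-C1 and C9-C8. C1-C8 drops to a single bond, and no pair of bonded atoms is separated. The one group that is changed is a chlorine atom in the chloro member and a trimethylsilyl group, attached through its silicon atom, in the trimethylsilyl member. On the left-hand side this group sits directly on C8, an alkene carbon whose bonds change. On the right-hand side it stays on C8, now a ring atom bonded to both C1 and C9. The same structures, those optimised at B3LYP-D3(BJ)/def2-SVP, are used at both levels; either member's reaction energy is a difference between the separate, relaxed molecules of the two sides: right-hand side less left-hand side; what is compared throughout is the electronic reaction energy in the gas phase; lower means further towards the negative; at 1.0 kcal/mol or less apart, two reaction energies are too close to call. At M06-2X/def2-TZVP the chloro member shows a reaction energy of -48.7 kcal/mol, the trimethylsilyl member one of -55.6 kcal/mol; the difference comes to 6.9 kcal/mol, and the lower value belongs to the trimethylsilyl member. The chloro member has a reaction energy of -45.8 kcal/mol at ωB97M-V/def2-TZVP, the trimethylsilyl member one of -52.2 kcal/mol: a difference of 6.4 kcal/mol, and the trimethylsilyl member lies lower. The difference, the trimethylsilyl member's reaction energy less the chloro member's, is itself a reaction energy: that of a formal exchange, the trimethylsilyl member's reaction run forwards and the chloro member's run backwards. Between M06-2X/def2-TZVP and ωB97M-V/def2-TZVP the shifts in reaction energy are +2.9 kcal/mol for the chloro member, +3.4 kcal/mol for the trimethylsilyl member: the difference goes from -6.9 kcal/mol to -6.4 kcal/mol, a change of 0.5 kcal/mol. For 108 counted pairs from 79 reactions of the class, the median sizes are 2.8 kcal/mol for the shift of a reaction energy and 0.2 kcal/mol for the change of a difference; in eight pairs out of ten the change stays at 0.5 kcal/mol or less; ranking is possible at M06-2X/def2-TZVP for 66 pairs: at ωB97M-V/def2-TZVP the ranking comes out the same in 59, opposite in none, too close to call in 7; this pair is one of the pairs counted for the class. Looking ahead to the next pair of this class, take the difference at ωB97M-V/def2-TZVP to be its value at M06-2X/def2-TZVP: within 0.5 kcal/mol of that value eight times out of ten; of the 66 ranked pairs the ranking survives in 59; single reaction energies are shifted at least twice as much, 2.8 kcal/mol against 0.2 kcal/mol in the median; agreement between the two settings is counted; the accuracy of either level is a separate matter. In this pair the difference changes by 0.5 kcal/mol, within the rule's 0.5 kcal/mol; and the trimethylsilyl member keeps the lower reaction energy from M06-2X/def2-TZVP to ωB97M-V/def2-TZVP.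

How often such an estimate holds was counted on some computed cases of the class; for further cases it may hold less often.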